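Which bonds have to be made and which have to be broken is read off the labelled structures: `CC(=O)/[CH:5]=[N+:6](/C)[O-:8].c1coc([C:3]#[N:4])n1>>CC(=O)[C@@H:5]1[N:6](C)[O:8][C:3](c2ncco2)=[N:4]1`. The step drawn here, read from left to right, is a 1,3-dipolar cycloaddition of a nitrone to a nitrile. Two bonds have to be made, C5-N4 and O8-C3, and no atom leaves either molecule. One reactant, `CC(=O)/[CH:5]=[N+:6](/C)[O-:8]`, is the nitrone: C5 is doubly bonded to N6, N6 carries the positive formal charge, and O8, singly bonded to N6, carries the negative one. N6 also bears a methyl group, and C5 bears one hydrogen and an acetyl group, attached through its carbonyl carbon. The other reactant, `c1coc([C:3]#[N:4])n1`, is the nitrile: C3 is triply bonded to N4, and N4 is terminal, bearing nothing else. C3 is attached to a five-membered oxazole ring, at the ring carbon that stands between the ring oxygen and the ring nitrogen. The reacting ends pair crosswise: the nitrone carbon C5 bonds to the nitrile nitrogen N4, and the nitrone oxygen O8 bonds to the nitrile carbon C3. In the same step, C5-N6 drops to a single bond and N4-C3 drops to a double bond. The drawn product, `CC(=O)[C@@H:5]1[N:6](C)[O:8][C:3](c2ncco2)=[N:4]1`, holds a new five-membered ring with the atoms C5, N6, O8, C3 and N4 in that sequence, and the formal charges on N6 and O8 are gone. In this ring, C5 is a stereocentre bearing its hydrogen and the acetyl group, N6 keeps its methyl group, and C3 keeps the oxazole ring and has a double bond to N4. Counted from the separated molecules: electronic energies, gas phase, geometries from B3LYP-D3(BJ)/def2-SVP throughout. At B3LYP-D3(BJ)/def2-SVP this step's barrier is 12.1 kcal/mol, at ωB97M-V/def2-TZVP 13.4 kcal/mol: a move by +1.3 kcal/mol. The 49 steps of its class computed alike show +3.2 kcal/mol in the median for that change, eight of ten between +1.3 kcal/mol and +4.0 kcal/mol: this step lies at the lower edge of that span. The barrier at B3LYP-D3(BJ)/def2-SVP with the class's median added came within 1.9 kcal/mol of the barrier at ωB97M-V/def2-TZVP in eight of ten or more of these steps: allow for as much on a next step of the class. This step's own sum, 15.3 kcal/mol, misses its barrier at ωB97M-V/def2-TZVP by 1.9 kcal/mol: within the allowance; without the median added the miss is 1.3 kcal/mol; this step is itself among the 49 steps counted.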